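I start with what is drawn. The reactant is `C[CH:1]1[O:3][CH:9](C)[O:7]1`. It is a ring of four atoms, two carbons and two oxygens in alternation. C1 and C9 each carry a methyl group and one hydrogen. O3 and O7 carry nothing outside the ring. Each ring carbon is bonded to both ring oxygens.

Now the products. I get `C[CH:1]=[O:7]` and `C[CH:9]=[O:3]`, two molecules of the same aldehyde. So the ring must be cut across. C1-O3 breaks. C9-O7 breaks. C1-O7 rises to a double bond. C9-O3 rises to a double bond. The whole change stays inside the four ring atoms, and these four atoms also make up the ring of the transition state.

What would one expect from this alone? The forecaster reasoned that cutting both bonds in one even motion should be a forbidden four-center process. It therefore expected one bond to stretch first, and it guessed that this would be C1-O3. The forecaster pictured positive charge on C1 and negative charge on O3, and it thought that the methyl group would steady the positive carbon. The forecaster expected C9-O7 to give way afterwards, so that the path would have one barrier but two stages. It reasoned that such a polarized and stretched geometry should be costly to reach. The forecaster concluded that the transition state would be central.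

Now I walk the path. I need conventions. For bonds: bond orders are Wiberg bond orders in the IAO basis and charges are IAO charges. For energies: energies are given in electronic energy at B3LYP-D3(BJ)/def2-SVP in the gas phase, unless something else is named, and a barrier is counted from the minimum at the reactant end of the path.

I look at the reactant end and keep my eye on the two bonds that must be cut. The calculation gives this situation in the ring: 1% into the stretch of the path in which the bonds change, the electronic energy at B3LYP-D3(BJ)/def2-SVP in the gas phase stands at 7.8 kcal/mol above the minimum at the reactant end of the path; C1-O3 is 1.51 Å long (bond order 0.88), C9-O7 is 1.51 Å long (0.88).

Next I want to know where the top of the path sits. According to the calculation, the transition state lies at 46% of the stretch of the path in which the bonds change. On that question of position, the blind forecast that the transition state would be central holds: judged by how far the bond changes have come, the transition state is central.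

How do the two breaking bonds stand against each other at the top? In the calculated structure, C1-O3 and C9-O7 are about equally far along at the transition state. I also check each bond on its own scale. The calculation finds that C1-O3 reaches half of its change at 43% of the stretch of the path in which the bonds change, and that C9-O7 reaches half of its change at 43% of that stretch. On the sequence: the blind forecast that C1-O3 would change before C9-O7 along the path does not hold: along the path C1-O3 and C9-O7 change together. On the shape of the path: the forecast that the path would run in two stages does not hold: the path has a single stage.

Now the height. For the top of the path the calculation gives a barrier of 36.9 kcal/mol in electronic energy above the minimum at the reactant end of the path at B3LYP-D3(BJ)/def2-SVP in the gas phase. On the same geometry, the second method gives a barrier of 37.6 kcal/mol in electronic energy above the minimum at the reactant end of the path at ωB97M-V/def2-TZVP//B3LYP-D3(BJ)/def2-SVP in the gas phase. On the height, the blind forecast of 38.0 kcal/mol for the barrier in electronic energy above the minimum at the reactant end of the path at B3LYP-D3(BJ)/def2-SVP in the gas phase came out 1.1 kcal/mol too high, which counts as a hit.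

I finish at the product end. There I look at the same two contacts, now between two aldehyde fragments. The calculation finds that 96% into the stretch of the path in which the bonds change, the electronic energy at B3LYP-D3(BJ)/def2-SVP in the gas phase stands at 10.9 kcal/mol above the minimum at the reactant end of the path; C1-O3 is 2.25 Å long (bond order 0.05), C9-O7 is 2.25 Å long (0.05).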